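Bonds to make and break in `N[C:8]1([OH:3])OO[C:2](=O)[O:6]1>>N[C:8](OO[C:2](=O)[OH:3])=[O:6]`: C2-O3 forms, C2-O6 and C8-O3 break. Steps of two public data sets, computed anew, with the same pattern of forming, breaking and order-changing bonds between the same elements make up its class.

The reactant is a ring of five atoms: C8, the two oxygens of a peroxide link, C2 and O6. C8 carries four single bonds: to the amino nitrogen, to the hydroxyl oxygen O3, to one peroxide oxygen and to the ring oxygen O6. C2 carries three oxygens: a carbonyl oxygen, the other peroxide oxygen and O6. O6 is bonded to both of these carbons, and O3 is bonded to C8 and to its hydrogen.

The step is an exchange of oxygens at these two carbons. O3 passes from C8 to C2 with its hydrogen still on it: C8-O3 breaks and C2-O3 forms. O6 parts from C2 and stays on C8: C2-O6 breaks, and C8-O6 rises to a double bond. At the saddle point the reacting atoms C2, O3, C8 and O6 form a ring of four atoms. The amino group, the carbonyl oxygen on C2 and the peroxide link keep their bonds as drawn.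

The drawn ring is gone in the product, an open chain in which the peroxide link joins two carbonyl carbons: C8 with its amino group and the new carbonyl oxygen O6, and C2 with the new hydroxyl group O3.

Electronic energies in the gas phase, barriers from the minimum at the reactant end of the path; both levels on geometries from B3LYP-D3(BJ)/def2-SVP. At B3LYP/def2-SVP this step's barrier is 50.8 kcal/mol, at B3LYP-D3(BJ)/def2-SVP 50.8 kcal/mol: a move by 0.0 kcal/mol. The 112 steps of its class computed alike show -0.7 kcal/mol in the median for that change, eight of ten between -1.5 kcal/mol and -0.1 kcal/mol: this step lies over the upper end of that span. The barrier at B3LYP/def2-SVP with the class's median added came within 0.8 kcal/mol of the barrier at B3LYP-D3(BJ)/def2-SVP in eight of ten or more of these steps: allow for as much on a next step of the class. For this step the sum is 50.1 kcal/mol and the barrier at B3LYP-D3(BJ)/def2-SVP 50.8 kcal/mol: 0.7 kcal/mol apart, within the allowance; that allowance is the span's longer side: a step can lie beyond the nearer end of the span and within the allowance; with nothing added the two barriers lie 0.0 kcal/mol apart; this step is itself among the 112 steps counted.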